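Student: Which groups stand at the reacting atoms of this step, and which bonds are new on the product side?

Tutor: The groups can be read straight from the drawing, `CC(=O)c1ccc([C:8](=[O:4])[CH:9]=[C:10]=[O:5])cc1.CO[C:7]#[CH:1]>>CO[c:7]1[o:4][c:8](-c2ccc(C(C)=O)cc2)[cH:9][c:10](=[O:5])[cH:1]1`. As drawn, from left to right, this step is a [4+2] cycloaddition of an alpha-oxoketene with an alkyne to a 4H-pyran-4-one.

On the left, `CC(=O)c1ccc([C:8](=[O:4])[CH:9]=[C:10]=[O:5])cc1` carries a ketone and a ketene in one chain. C8 holds O4 as its carbonyl oxygen and also a benzene ring, which has an acetyl group para to C8. Next to it, C9 carries one hydrogen and is doubly bonded to C10, the ketene carbon, which carries O5. The partner, `[CH:1]#[C:7]OC`, is a terminal alkyne: C7 carries a methoxy group through that group's oxygen, and C1 carries one hydrogen.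

On the right stands one molecule, `CO[c:7]1[cH:1][c:10](=[O:5])[cH:9][c:8](-c2ccc(C(C)=O)cc2)[o:4]1`. Its ring has six atoms, one oxygen and five carbons. Two bonds are new. O4-C7 joins the carbonyl oxygen to the alkyne carbon with the methoxy group, and C10-C1 joins the ketene carbon to the alkyne carbon with the hydrogen. In the ring, O4 lies between C8 and C7, and C10 lies between C9 and C1.

As drawn, no pair of bonded atoms comes apart; the old bonds that differ do so in multiplicity. O4-C8 drops to a single bond, C9-C10 drops to a single bond, and C8-C9 rises to a double bond. C7-C1, triple in the alkyne, is a double bond in the product.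

The geometries come from B3LYP-D3(BJ)/def2-SVP and stay the same at both levels; a reaction energy is the difference between the separate, relaxed molecules of the two sides; the comparison is of electronic energies in the gas phase. This step's reaction energy is -76.1 kcal/mol at B3LYP-D3(BJ)/def2-SVP and -70.9 kcal/mol at ωB97M-V/def2-TZVP: a shift of +5.2 kcal/mol. In this class, with 277 steps counted, shifts run from +4.5 kcal/mol to +7.2 kcal/mol in eight cases of ten, with a median of +6.0 kcal/mol; this step, one of those counted, lies inside that span. Given a further step of the class, the reaction energy at ωB97M-V/def2-TZVP is estimated as the one at B3LYP-D3(BJ)/def2-SVP plus 6.0 kcal/mol, allowing 1.5 kcal/mol (how far the span above reaches from its median); it is the shift's spread that the margin measures: how near either level comes to the true value is another matter. Worked on this step, -76.1 kcal/mol plus 6.0 kcal/mol makes -70.1 kcal/mol, where ωB97M-V/def2-TZVP gives -70.9 kcal/mol, 0.8 kcal/mol away, inside the margin.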